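Start with the groups on the reacting atoms in `[CH:4]#[N+:8][O-:9].N#CC[N:7]=[CH2:1]>>N#CC[N:7]1[CH:4]=[N:8][O:9][CH2:1]1`. On the left stands the nitrile oxide `[CH:4]#[N+:8][O-:9]`, a chain of three heavy atoms: C4, N8 and O9. C4 carries one hydrogen and no other group. N8 carries the formal plus charge, O9 carries the formal minus charge, and neither of them bears a substituent. Beside it stands the imine `N#CC[N:7]=[CH2:1]`. Its carbon, C1, is a methylene end with two hydrogens. Its nitrogen, N7, bears one substituent, a methylene carbon that in turn holds a cyano group. The cyano carbon thus stands two bonds away from N7, and the cyano group appears unchanged in the product as drawn. So the only group beyond hydrogen on any reacting atom is this cyano-bearing arm on N7.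

The step drawn here, read from left to right, is a 1,3-dipolar cycloaddition of a nitrile oxide to an imine.

Now follow the atoms through the step. C4-N7 forms, which joins the carbon end of the nitrile oxide to the nitrogen of the imine. O9-C1 forms, which joins the oxygen end of the nitrile oxide to the carbon of the imine. These are the two new bonds, and no bond disappears from the drawing. C4-N8, a triple bond on the left, is drawn as a double bond in the product. N7-C1 drops to a single bond.

The product is `N#CC[N:7]1[CH:4]=[N:8][O:9][CH2:1]1`, and it carries no formal charge. Its ring runs from N7 through C4, N8 and O9 to C1 and back to N7. C4 keeps its hydrogen and now stands between N7 and N8. C1 keeps both of its hydrogens and stands between N7 and O9. N7 keeps its substituent, so the cyano-bearing arm hangs on the ring nitrogen between C4 and C1. N8 and O9 remain free of substituents.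

How far have C4-N7 and O9-C1 come at the saddle point, where the reacting atoms form a ring of five atoms?

A bond's progress is the share made of its change in Wiberg bond order from end to end of the path; the energies, electronic, in the gas phase, at B3LYP-D3(BJ)/def2-SVP, count from the complex of the two partners. 15.7 kcal/mol up to the saddle point, -31.4 kcal/mol from end to end of the path. The saddle point has C4-N7 at 2.04 Å (bond order 0.34) and O9-C1 at 2.35 Å (bond order 0.21). There the two forming bonds have come 26% of their way on the mean; in its class, 35 steps computed alike, the median is 24% and eight of ten lie between 20% and 27%: this step lies at the upper edge of that span, within a point of its end. Halved at the median of their reaction energies, -33.2 kcal/mol, these steps show a median of 23% at the saddle points of the more downhill half and of 25% in the other half: in this class the bonds have come less far at the saddle points of the more downhill steps; this step is of the less downhill half. Three classes, computed alike and ordered by their median reaction energies, each with that median and, behind it, the median of how far the bonds have come at its saddle points: a 1,3-dipolar cycloaddition of a nitrile oxide to an alkyne, 129 steps: -76.2 kcal/mol, 18%; this step's class, 35 steps: -33.2 kcal/mol, 24%; a four-centre beta-elimination of a 2-substituted ethylsilane, 81 steps: -6.6 kcal/mol, 54%. Within 4 points of the median of this step's class: there lie eight of ten or more of its steps, and so much a next step of the class has to allow for; less far the more downhill that next step is.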